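`c1ccc([C:1]2=[N:8][C@H:7](c3cccnc3)[CH2:5]2)cc1`

The bonds that change here are C5-C7, C5-C1, N8-C7 and C1-N8, all of them in `c1ccc([C:1]2=[N:8][C@H:7](c3cccnc3)[CH2:5]2)cc1>>c1ccc([C:1](/[N:8]=[CH:7]\c2cccnc2)=[CH2:5])cc1`. The step drawn here, read from left to right, is a four-electron ring opening of a 1-azetine.

Reactant first. The ring is four-membered: going round it, C1 is bonded to N8, N8 to C7, C7 to C5, and C5 back to C1. C1 and N8 share the one double bond of that ring. C1 carries the phenyl group and no hydrogen. N8 carries nothing beyond its two ring neighbours. C7 is a saturated carbon with one hydrogen and a pyridine ring, which is joined through the ring carbon two bonds away from the pyridine nitrogen. C7 is also the one stereocentre of the molecule, drawn with a defined configuration. C5 is a methylene carbon, with two hydrogens, and sits between C1 and C7. Neither the phenyl ring nor the pyridine ring has a bond on the list of changes, and no hydrogen changes its carbon.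

Now the changes, one at a time. C5-C7 breaks, and that is the one connection lost outright. C5-C1 rises to a double bond. N8-C7 rises to a double bond. C1-N8 drops to a single bond. No new connection between atoms forms, since the other three bonds join atoms that are already neighbours in the reactant.

So the product is an open chain. C5 is now a terminal methylene, and C7 bears its hydrogen and the pyridine ring and has stopped being a stereocentre. In the drawn product C1 and the pyridine ring stand on the same side of the N8-C7 double bond.

Counted from the reactant at its lowest located minimum; in this class one molecule passes through the saddle point; all at B3LYP-D3(BJ)/def2-SVP, geometries and harmonic frequencies too, as an ideal gas at 298.15 K and 1 atm. Added here are the changes in zero-point energy and thermal enthalpy and the entropy term, which is minus the temperature times the change in entropy. A correction of -1.3 kcal/mol leads from 35.1 kcal/mol in electronic energy to 33.8 kcal/mol in free energy. In the 329 reactions counted for this class the median correction is -1.6 kcal/mol, four in five from -2.4 kcal/mol to -1.1 kcal/mol; here it lies inside that range. A margin of 0.8 kcal/mol around the electronic barrier less 1.6 kcal/mol took in at least four in five of these reactions: keep it for a further reaction. 35.1 kcal/mol less 1.6 kcal/mol leaves 33.5 kcal/mol; computed: 33.8 kcal/mol; the gap, 0.3 kcal/mol, lies inside the margin.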